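Start with the two partners as drawn. The diene `COC/[CH:4]=[CH:1]/[CH:3]=[CH2:6]` carries a methoxymethyl group on C4, at one end of its four-carbon chain, while the other end, C6, is a bare methylene. The inner carbons C1 and C3 each hold one hydrogen and nothing else. The ether oxygen of the side chain stands one carbon away from C4, not on it.

The dienophile `O=C1OC(=O)[CH:7]=[CH:9]1` is a five-membered cyclic anhydride. Its two alkene carbons, C7 and C9, each bear a carbonyl group, and nothing on that side tells one from the other as drawn.

The overall change is `COC/[CH:4]=[CH:1]/[CH:3]=[CH2:6].O=C1OC(=O)[CH:7]=[CH:9]1>>COC[C@@H:4]1[CH:1]=[CH:3][CH2:6][C@H:9]2C(=O)OC(=O)[C@@H:7]12`. C6-C9 forms and C4-C7 forms. In the same step, C3-C1 rises to a double bond, C6-C3 drops to a single bond, C1-C4 drops to a single bond and C9-C7 drops to a single bond. At the transition state the reacting atoms form a ring of six atoms.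

Both routes make exactly these bonds from the same two molecules, and they go by different names. One is the exo path, leading to `COC[C@@H:4]1[CH:1]=[CH:3][CH2:6][C@H:9]2C(=O)OC(=O)[C@@H:7]12`. The other is the endo path, leading to `COC[C@H:4]1[CH:1]=[CH:3][CH2:6][C@H:9]2C(=O)OC(=O)[C@@H:7]12`. The two products are drawn with opposite handedness at C4, the carbon with the side chain, and alike at C7 and C9. What a chemist wants to know is how high each barrier stands.

The forecaster reasoned that the two paths would differ only in how the anhydride ring approaches the diene. It reasoned that in the endo arrangement the carbonyl carbons would lie close to C1 and C3. The forecaster expected that overlap there would lower the endo transition state. The exo arrangement might gain some relief around the side chain on C4, but the forecaster thought that the flexible chain could simply rotate away. The forecaster assumed that the compact endo transition state would also have more close contacts. The forecaster expected that the endo path would have the lower barrier, and it guessed a size for the gap between the two.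

Unless something else is named, an energy here is an electronic energy at ωB97M-V/def2-TZVP on geometries from B3LYP-D3(BJ)/def2-SVP in the gas phase, and a barrier is counted from the separated molecules. The blind forecast that the endo path would have the lower barrier holds: the barrier in electronic energy above the separated molecules at ωB97M-V/def2-TZVP//B3LYP-D3(BJ)/def2-SVP in the gas phase on the exo path, 11.4 kcal/mol, is higher than that on the endo path, 9.1 kcal/mol. On the size of the separation, the blind forecast of 2.0 kcal/mol for the gap by which the endo path would lie below the other, both barriers taken in electronic energy above the separated molecules at ωB97M-V/def2-TZVP//B3LYP-D3(BJ)/def2-SVP in the gas phase, came out 0.3 kcal/mol too small, which counts as a hit.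

Set side by side, the barrier in electronic energy above the separated molecules at ωB97M-V/def2-TZVP//B3LYP-D3(BJ)/def2-SVP in the gas phase of the endo path lies 2.3 kcal/mol below that of the exo path. The endo path is favoured over the exo path, of the paths computed.

Each path ends in a bicyclic adduct, a new six-membered ring with the anhydride ring fused onto it. For those two adducts, the reaction energy in electronic energy between the separate, relaxed molecules of the two sides at ωB97M-V/def2-TZVP//B3LYP-D3(BJ)/def2-SVP in the gas phase on the exo path, -47.3 kcal/mol, is higher than that on the endo path, -49.2 kcal/mol.

Now to the transition states: how much of the new framework stands at the top of each barrier? Charges are IAO charges and bond orders are Wiberg bond orders in the IAO basis, at B3LYP-D3(BJ)/def2-SVP. The transition state is early in both paths. For the two new bonds on the exo path, C6-C9 and C4-C7 are about equally far along at the exo transition state. The two paths are about the same in the mean share of their change in bond order that the two forming bonds have made, the charge on C6, the charge on C4, the charge on C9, the charge on C7 and the synchronicity, all at the transition state.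

Finally, the geometry level itself gives a second pair of barriers: the barrier in electronic energy above the separated molecules at B3LYP-D3(BJ)/def2-SVP in the gas phase on the endo path, 1.4 kcal/mol, is lower than that on the exo path, 3.7 kcal/mol.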